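The cyano member: `C[C:7]1=[CH:2][CH2:8][S:5](=O)(=O)[CH2:4][CH:9]=[C:10]1C#N>>C/[C:7]([CH:2]=[CH2:8])=[C:10](\C#N)[CH:9]=[CH2:4].O=[S:5]=O`

The isopropyl member: `CC(C)[C:10]1=[CH:9][CH2:4][S:5](=O)(=O)[CH2:8][CH:2]=[C:7]1C>>CC(C)/[C:10](=[C:7](\C)[CH:2]=[CH2:8])[CH:9]=[CH2:4].O=[S:5]=O`

The two reactions shown share their class: either one, taken from left to right as drawn, is a cheletropic loss of sulfur dioxide from a 2,7-dihydrothiepine 1,1-dioxide to a hexa-1,3,5-triene whose middle double bond is cis along the chain.

One group separates the two reactions: the cyano member carries a cyano group on C10, where the isopropyl member carries an isopropyl group. The left-hand side of each is a single molecule, a ring of seven atoms in which S5, with its two oxygens, stands between the methylene carbons C8 and C4. The carbons C2, C7, C10 and C9 complete the ring, with double bonds at C2-C7 and C10-C9. The right-hand side of each is two molecules: sulfur dioxide, which holds S5, and an open chain of six carbons running from C8 to C4. C8-S5 and C4-S5 break. Each of C8-C2, C7-C10 and C9-C4 rises to a double bond, and each of C2-C7 and C10-C9 drops to a single bond. The changed group stands on C10 on both sides, and C10 is an atom whose bonds change: C10-C9 and C7-C10 both end on it. One atom, C9, stands between C10 and C4, a carbon that loses its bond to S5. On the right-hand side the group stands on the C7-C10 double bond in the middle of the chain.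

Which member has the lower, that is the more negative, reaction energy is said only for differences above 1.0 kcal/mol; at neither level is a structure relaxed again: reactants and products stand as optimised at B3LYP-D3(BJ)/def2-SVP; what is compared throughout is the electronic reaction energy in the gas phase; a reaction energy is, for both members, the difference between the separate, relaxed molecules of the two sides, left-hand side subtracted from right-hand side. For the reaction energy at M06-2X/def2-TZVP the calculation returns 18.0 kcal/mol for the cyano member and 27.5 kcal/mol for the isopropyl member, so that the cyano member lies 9.5 kcal/mol lower. Taken at ωB97M-V/def2-TZVP, the reaction energy is 18.4 kcal/mol in the cyano member's case and 27.4 kcal/mol in the isopropyl member's: a difference of 9.0 kcal/mol, and the cyano member lies lower. The difference, the isopropyl member's reaction energy less the cyano member's, is itself a reaction energy: that of a formal exchange, the isopropyl member's reaction run forwards and the cyano member's run backwards. From M06-2X/def2-TZVP to ωB97M-V/def2-TZVP, +0.4 kcal/mol is the shift of the cyano member's reaction energy and -0.1 kcal/mol that of the isopropyl member's: the difference goes from +9.5 kcal/mol to +9.0 kcal/mol, a change of 0.5 kcal/mol. From 92 reactions of this class 128 pairs were formed and counted: this change of level shifts a reaction energy by 0.1 kcal/mol and the difference within a pair by 0.2 kcal/mol, median sizes; in eight pairs out of ten the difference changes by at most 0.4 kcal/mol; a lower member can be named at M06-2X/def2-TZVP in 71 pairs: at ωB97M-V/def2-TZVP the same member is lower in 67, the other in none, and the call is too close in 4; the pairs counted for the class include this pair. On a further pair from this class, the difference at ωB97M-V/def2-TZVP can be put equal to the one at M06-2X/def2-TZVP, a rule that is off by 0.4 kcal/mol or less eight times out of ten; the lower member stays the lower in 67 of 71 pairs that can be ranked; for a single reaction energy the median shift, 0.1 kcal/mol, is not above the 0.2 kcal/mol by which a difference changes; whether either level is right in itself, these counts do not say. This pair: a change of 0.5 kcal/mol in the difference, outside the 0.4 kcal/mol that covers eight pairs in ten; and the cyano member keeps the lower reaction energy from M06-2X/def2-TZVP to ωB97M-V/def2-TZVP.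

How often such an estimate holds was counted on some computed cases of the class; for further cases it may hold less often.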